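The ring in `CC(C)C[C:8]1=[CH:7][C@@H:6](C)[S:5](=O)(=O)[CH2:4]1` holds one sulfur, S5, with its two oxygens, and the sulfur is bonded to two carbons, C4 and C6. C6 bears a methyl group and one hydrogen. C4 is a plain methylene with no substituent. Beside these two carbons lie the ends of the ring's carbon-carbon double bond: C7 stands next to C6 and bears one hydrogen, while C8 stands next to C4 and bears the isobutyl group. The two carbons bonded to sulfur are therefore different, one substituted and one not.

What happens to this ring? As drawn, the step is `CC(C)C[C:8]1=[CH:7][C@@H:6](C)[S:5](=O)(=O)[CH2:4]1>>CC(C)C[C:8](/[CH:7]=[CH:6]\C)=[CH2:4].O=[S:5]=O`.

As drawn, from left to right, this step is a cheletropic loss of sulfur dioxide from a 3-sulfolene to a diene.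

Reading the two sides against each other, C6-S5 and C4-S5 break, and the sulfur leaves with its two oxygens as `O=S=O`. The carbon chain stays in one piece as the diene `[CH2:4]=[C:8](/[CH:7]=[CH:6]\C)CC(C)C`. C6-C7 rises to a double bond, C8-C4 rises to a double bond, and C7-C8 drops to a single bond. These five bonds are all that changes.

How would this ring be expected to come apart, going by the structures alone? The forecaster reasoned that the step would be a thermally allowed process with a single transition state between reactant and products. Both bonds to sulfur should lengthen in the same motion, so the path would run in one stage.

Would the two bonds to sulfur behave alike? The forecaster argued that the methyl group on C6 would better stabilise partial radical or cationic character there. The forecaster thought that this extra substitution would also make C6-S5 somewhat weaker. C4 should hold on to its sulfur slightly longer, so C6-S5 should change before C4-S5 along the path.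

What would the top of the path look like? The forecaster reasoned that the barrier would come from stretching both carbon-sulfur bonds. The forecaster concluded that the transition state would be central, with the bond stretching roughly midway.

Now the calculation takes over. For all that comes now, energies are given in electronic energy at B3LYP-D3(BJ)/def2-SVP in the gas phase, unless something else is named, and a barrier is counted from the minimum at the reactant end of the path. Bond orders are Wiberg bond orders in the IAO basis.

What shape does the path have? The blind forecast that the path would run in one stage holds: the path has a single stage.

Each point along the stretch in which the bonds change can be read the same way: how high the energy stands, how long the two bonds to sulfur are, and what bond order each of them keeps. Take a point on the climb. 25% into the stretch of the path in which the bonds change, the electronic energy at B3LYP-D3(BJ)/def2-SVP in the gas phase stands at 14.9 kcal/mol above the minimum at the reactant end of the path; C6-S5 is 2.18 Å long (bond order 0.53), C4-S5 is 1.96 Å long (0.65).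

The top of the path is the next question: at what point of the stretch does it lie, and how high is it? The transition state comes at 56% of the stretch of the path in which the bonds change. The climb to that point comes out as a barrier of 23.6 kcal/mol in electronic energy above the minimum at the reactant end of the path at B3LYP-D3(BJ)/def2-SVP in the gas phase. Beside it stands a barrier of 39.0 kcal/mol in electronic energy above the minimum at the reactant end of the path at ωB97M-V/def2-TZVP//B3LYP-D3(BJ)/def2-SVP in the gas phase. On the height of the climb, the blind forecast of 33.0 kcal/mol for the barrier in electronic energy above the minimum at the reactant end of the path at B3LYP-D3(BJ)/def2-SVP in the gas phase lies 9.4 kcal/mol over the calculated value. The blind forecast that the transition state would be central holds: judged by how far the bond changes have come, the transition state is central.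

Do the two bonds to sulfur change together or one after the other? C6-S5 is half changed at 44% of the stretch of the path in which the bonds change. In the same terms, C4-S5 is half changed at 54% of that stretch. Turning to the sequence, the blind forecast that C6-S5 would change before C4-S5 along the path has the numbers leaning in its favour: they put C6-S5 ahead, though not by enough on every measure for a firm call.

Beyond the top, the same two bonds are the ones to read again, with the energy beside them. 74% into the stretch of the path in which the bonds change, the electronic energy at B3LYP-D3(BJ)/def2-SVP in the gas phase stands at 20.8 kcal/mol above the minimum at the reactant end of the path; C6-S5 is 2.65 Å long (bond order 0.12), C4-S5 is 2.43 Å long (0.22).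

At 74% of that stretch the path is not yet at its end: the energy there lies 14.9 kcal/mol above the minimum at the product end of the path. The step as a whole has a reaction energy of 5.9 kcal/mol in electronic energy between the minima at the two ends of the path at B3LYP-D3(BJ)/def2-SVP in the gas phase. With the geometries unchanged, a better level, ωB97M-V/def2-TZVP, gives this step a reaction energy of +19.2 kcal/mol.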